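`C[Si](C)(C)C[N+:8]([C-:3](C)[CH:4]=[CH2:2])=[CH2:9]`

Both reactions share one reacting chain. A methylene carbon C9 is double-bonded to N8, which bears the formal positive charge. N8 also holds C3, which bears the formal negative charge and a methyl group, and C3 is joined to C4, the inner carbon of the C4-C2 double bond. Drawn for the first member, the step is `C[Si](C)(C)C[N+:8]([C-:3](C)[CH:4]=[CH2:2])=[CH2:9]>>C[Si](C)(C)C[N:8]1[C:3](C)=[CH:4][CH2:2][CH2:9]1`. C9-C2 forms, N8-C9 drops to a single bond, C3-C4 rises to a double bond, and C4-C2 drops to a single bond. Each product holds a five-membered ring.

What differs? Only the group on N8: (trimethylsilyl)methyl in the reactant above, 3-cyanophenyl in `[CH2:2]=[CH:4][C-:3](C)[N+:8](=[CH2:9])c1cccc(C#N)c1`. N8 is no end of the new bond, but it stands next to C9, which is one end, and next to C3 as well. The group itself takes part in none of the drawn bond changes. Does the swap touch the barrier? Does it touch the new bond at the transition state, or the charges at its two ends? And where does each step end?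

The barrier comes now. The setting, unless another is named: electronic energy, ωB97M-V/def2-TZVP//B3LYP-D3(BJ)/def2-SVP, the gas phase, with a barrier measured from the reactant at its lowest located minimum. For this swap, going from the (trimethylsilyl)methyl member to the 3-cyanophenyl member lowers the barrier in electronic energy above the reactant at its lowest located minimum at ωB97M-V/def2-TZVP//B3LYP-D3(BJ)/def2-SVP in the gas phase by 1.8 kcal/mol, from 11.3 kcal/mol to 9.5 kcal/mol.

Where on the path do the two saddle points stand? By bond order is meant the Wiberg bond order in the IAO basis, by charge the IAO charge, at B3LYP-D3(BJ)/def2-SVP. Along the path, the transition state is early in both members.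

Next comes the new bond, with C9 as the end beside the swapped group. How much of its change has C9-C2 made, and what charge sits on C9? The two members are about the same in the share of its change in bond order that C9-C2 has made and the charge on C9, all at the transition state.

What of the far end of that bond, the terminal carbon of the old double bond? The calculation has C2 with a charge of -0.36 e at the transition state of the (trimethylsilyl)methyl member, beside C2 with a charge of -0.34 e at the transition state of the 3-cyanophenyl member.

Where does each step end? Both chains have closed to the ring, with the group still on N8. Here, the reaction energy in electronic energy between the reactant and the product, each at its lowest located minimum at ωB97M-V/def2-TZVP//B3LYP-D3(BJ)/def2-SVP in the gas phase for the (trimethylsilyl)methyl member, -43.5 kcal/mol, is higher than that for the 3-cyanophenyl member, -49.0 kcal/mol.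

How does the pair of barriers look at the level of the geometries themselves? In that calculation, the barrier in electronic energy above the reactant at its lowest located minimum at B3LYP-D3(BJ)/def2-SVP in the gas phase for the 3-cyanophenyl member, 10.9 kcal/mol, is lower than that for the (trimethylsilyl)methyl member, 12.9 kcal/mol.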